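`CC(=O)N(C)c1ccc[c:9]([O:8][C:6](C)=[S:1])c1>>CC(=O)N(C)c1ccc[c:9]([S:1][C:6](C)=[O:8])c1`

`CC(C)(C)c1ccc[c:9]([O:8][C:6](C)=[S:1])c1>>CC(C)(C)c1ccc[c:9]([S:1][C:6](C)=[O:8])c1`

The two reactions drawn here belong to one class: read from left to right, each is a 1,3 shift of an aryl group from oxygen to sulfur in O-aryl thiono compounds.

Same in the acetyl(methyl)amino member and the tert-butyl member: a benzene ring whose carbon C9 carries O8, with O8 bonded to C6, and C6 bearing a methyl group and a double bond to S1. Each reactant is a thiono ester of acetic acid, with the ring on oxygen and the sulfur S1 bonded to C6 alone.

The bond changes are identical in the two: C9-S1 forms and C9-O8 breaks. O8-C6 rises to a double bond and C6-S1 drops to a single bond.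

The one group that differs sits on the ring. In the acetyl(methyl)amino member, a nitrogen is bonded to the ring, and that nitrogen carries a methyl group and an acetyl group. The carbonyl of that acetyl group carries no label and has no part in the drawn change. In the tert-butyl member, a quaternary carbon with three methyl groups is bonded to the ring at the same position. That position is meta to C9, with one ring carbon between C9 and the carbon bearing the group. The group stands on no atom that gains or loses a bond, and on no neighbour of one.

Each product is a thioester: S1 is bonded to C9 and to C6, and C6 carries O8 as its carbonyl oxygen along with the methyl group.

Which barrier is the lower is said only for gaps over 1.0 kcal/mol; one set of geometries, from B3LYP-D3(BJ)/def2-SVP, serves both kinds of energy, and the harmonic frequencies come from there too; the numbers compared are barriers at B3LYP-D3(BJ)/def2-SVP in the gas phase; for either member a barrier is the height above the reactant at its lowest located minimum; for the free energies every molecule counts as an ideal gas at 1 atm and 298.15 K.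

The acetyl(methyl)amino member comes to a barrier of 41.1 kcal/mol in electronic energy, the tert-butyl member to one of 42.2 kcal/mol, a gap of 1.1 kcal/mol with the acetyl(methyl)amino member as the lower.

In free energy the calculation gives 39.7 kcal/mol for the acetyl(methyl)amino member and 40.5 kcal/mol for the tert-butyl member, a gap of 0.8 kcal/mol: too close to call.

The acetyl(methyl)amino member's barrier moves by -1.4 kcal/mol from electronic energy to free energy, the tert-butyl member's by -1.7 kcal/mol; the tert-butyl member's barrier less the acetyl(methyl)amino member's makes a gap of +1.1 kcal/mol before the change and of +0.8 kcal/mol after, a move of 0.3 kcal/mol.

Among 160 counted pairs that 145 reactions of the class form, the sizes of the moves have these medians: 1.4 kcal/mol for a barrier, 0.3 kcal/mol for a gap; for eight of ten gaps the move is 0.5 kcal/mol or less; where the gap is called in electronic energy, in 41 pairs, the order holds in free energy in 29, turns in none and is too close to call in 12; this pair is among those counted.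

Turning to a further pair of the class, what the gap is in electronic energy serves as the estimate in free energy, and eight of ten stay within 0.5 kcal/mol of that; the barriers themselves move at least twice as far: 1.4 kcal/mol in the median against 0.3 kcal/mol; the 0.5 kcal/mol comes from the spread of the gaps' moves and says nothing of the error of the harmonic treatment.

The gap of this pair moves by 0.3 kcal/mol, which lies within the 0.5 kcal/mol that covers eight cases of ten; the order of the two is called in electronic energy and too close to call in free energy.

How often such an estimate holds was counted on some computed cases of the class; for further cases it may hold less often.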